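Of the three bonds that must change in this anion, which one moves first?

The step as drawn is `C[C:7](=O)[O:3][N-:8][C:5](=[O:1])[CH2:6]C1CCCC1>>C[C:7](=O)[O-:3].C1CCC([CH2:6][N:8]=[C:5]=[O:1])C1`.

As drawn, from left to right, this step is a Lossen rearrangement of an O-acyl hydroxamate anion to an isocyanate and a carboxylate ion.

The negative charge stands on N8, which is bonded to C5 and to O3. C5 carries the carbonyl oxygen O1 and the methylene carbon C6. O3 is joined to a second carbonyl carbon, C7, which bears a methyl group. The ring on the methylene group has five carbon atoms.

Reading across the arrow, C6-N8 forms, while C6-C5 and N8-O3 break. C5-N8 rises to a double bond. The methylene carbon thus changes its partner from C5 to N8, and O3 departs with C7. Do these changes belong to a single event, or does an intermediate stand between them?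

The path runs in one stage.

What, then, does the saddle point look like? The optimised structure has lengths of 2.06 Å for C6-N8 and 1.73 Å for C6-C5 and 2.20 Å for N8-O3 at the transition state. The two breaking bonds start from C6-C5 measuring 1.53 Å at the reactant end of the path and N8-O3 measuring 1.46 Å. The forming bond arrives at C6-N8 measuring 1.44 Å at the product end of the path.

How far has each bond come? Here bond orders are Wiberg bond orders in the IAO basis and charges are IAO charges, at B3LYP-D3(BJ)/ma-def2-SVP (with p functions on hydrogen). N8-O3 has made 75% of its change in bond order at the transition state. Beside it, C6-C5 has made 41% of its change in bond order, and C6-N8 has made 30% of its change in bond order. The opening question has its answer in the path itself: along the path N8-O3 changes before C6-C5, and along the path N8-O3 changes before C6-N8.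

What does the departing oxygen carry with it? O3 shows a charge of -0.28 e on O3 at the reactant end of the path, and then a charge of -0.60 e on O3 at the transition state. N8, the atom it leaves, shows a charge of -0.41 e on N8 at the reactant end of the path, and then a charge of -0.30 e on N8 at the transition state.

Where between reactant and product does this structure lie? The saddle point is central. Across the three bonds, on average the three forming and breaking bonds stand at 49% of their change in bond order at the transition state, and the calculation assigns a synchronicity of 0.73 at the transition state.

How high is the climb to this point, and where does the step end? The level here is ωB97M-V/def2-TZVP//B3LYP-D3(BJ)/ma-def2-SVP (with p functions on hydrogen) in a conductor-like polarizable continuum model of water and the kind of energy free energy (low modes after Grimme, 1 atm), save where another is named; a barrier is measured from the minimum at the reactant end of the path; the geometries were optimised in that medium too. The calculation gives a 26.9 kcal/mol barrier in free energy (low modes after Grimme, 1 atm) above the minimum at the reactant end of the path at ωB97M-V/def2-TZVP//B3LYP-D3(BJ)/ma-def2-SVP (with p functions on hydrogen) in a conductor-like polarizable continuum model of water. The path closes with a reaction energy in free energy (low modes after Grimme, 1 atm) between the minima at the two ends of the path at ωB97M-V/def2-TZVP//B3LYP-D3(BJ)/ma-def2-SVP (with p functions on hydrogen) in a conductor-like polarizable continuum model of water that comes to -31.6 kcal/mol.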